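`CO[C:4](=[CH2:9])[O:5][CH2:8][C:1](C(F)F)=[CH2:6]`

Six atoms carry everything here: C9, C4, O5, C8, C1, C6. I trace them through `CO[C:4](=[CH2:9])[O:5][CH2:8][C:1](C(F)F)=[CH2:6]`. C9 is a methylene end, double-bonded to C4. C4 holds a methoxy group and O5. O5 is tied to C8, a methylene carbon. C8 is joined to C1, and C1 carries the difluoromethyl group and a double bond to the methylene end C6. That is a chain, open between C9 and C6.

Now the product, `CO[C:4]([CH2:9][CH2:6][C:1](C(F)F)=[CH2:8])=[O:5]`. I go bond by bond. C9-C6 forms. O5-C8 breaks. C4-O5 rises to a double bond, which makes the ester group. C8-C1 rises to a double bond, which makes C8 the new methylene end. C9-C4 drops to a single bond. C1-C6 drops to a single bond. One bond forms, one breaks, four change order. The difluoromethyl group stays on C1 and the methoxy group stays on C4; neither takes part.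

At the saddle point the reacting atoms form a ring of six atoms, and the calculation finds it as a chair. I take that as given and move on.

Now the energies need a convention. I fix it once: the level is B3LYP-D3(BJ)/def2-SVP in the gas phase and the energies are given in electronic energy, unless something else is named; a barrier is counted from the reactant at its lowest located minimum. The saddle point and the minima on both sides were optimised at that level; every other level is a single point on those geometries.

What is open? How high is the barrier at the geometry's own level? What do the three other levels give for the same saddle point? How high is the barrier when the dispersion term is left out?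

I start at home. The optimisation yields a barrier of 19.3 kcal/mol in electronic energy above the reactant at its lowest located minimum at B3LYP-D3(BJ)/def2-SVP in the gas phase. Next, the same name stripped of its dispersion term. There I get a barrier of 21.4 kcal/mol in electronic energy above the reactant at its lowest located minimum at B3LYP/def2-SVP//B3LYP-D3(BJ)/def2-SVP in the gas phase. Two levels remain. The single points come out as a barrier of 24.7 kcal/mol in electronic energy above the reactant at its lowest located minimum at ωB97X-D/def2-SVP//B3LYP-D3(BJ)/def2-SVP in the gas phase. The remaining level has a barrier of 23.4 kcal/mol in electronic energy above the reactant at its lowest located minimum at ωB97M-V/def2-TZVP//B3LYP-D3(BJ)/def2-SVP in the gas phase.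

The reaction energies get their own look, in the same order. At home the step has a -36.9 kcal/mol reaction energy in electronic energy between the separate, relaxed molecules of the two sides at B3LYP-D3(BJ)/def2-SVP in the gas phase. The next entry is a -36.8 kcal/mol reaction energy in electronic energy between the separate, relaxed molecules of the two sides at B3LYP/def2-SVP//B3LYP-D3(BJ)/def2-SVP in the gas phase. After that comes a -38.6 kcal/mol reaction energy in electronic energy between the separate, relaxed molecules of the two sides at ωB97X-D/def2-SVP//B3LYP-D3(BJ)/def2-SVP in the gas phase. The fourth is a -37.2 kcal/mol reaction energy in electronic energy between the separate, relaxed molecules of the two sides at ωB97M-V/def2-TZVP//B3LYP-D3(BJ)/def2-SVP in the gas phase.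

Now the shifts in the barrier against the home level. For the dispersion term: at B3LYP-D3(BJ)/def2-SVP, in electronic energy, the D3(BJ) dispersion term lowers the barrier, counted from the reactant at its lowest located minimum, by 2.1 kcal/mol. Then the next level: set against B3LYP-D3(BJ)/def2-SVP, ωB97X-D/def2-SVP//B3LYP-D3(BJ)/def2-SVP raises the barrier, counted from the reactant at its lowest located minimum, by 5.4 kcal/mol, both in electronic energy in the gas phase. And the other: set against B3LYP-D3(BJ)/def2-SVP, ωB97M-V/def2-TZVP//B3LYP-D3(BJ)/def2-SVP raises the barrier, counted from the reactant at its lowest located minimum, by 4.1 kcal/mol, both in electronic energy in the gas phase.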